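`C/[N:9]=[C:6](\O)N[O:8][CH:3]=O`

Which bonds have to be made and broken among C3, O8, C6 and N9 in `C/[N:9]=[C:6](\O)N[O:8][CH:3]=O>>C[N:9]([CH:3]=O)[C@:6]1(O)N[O:8]1`? A class here gathers steps in which the same bonds change; in this step a carbon-nitrogen bond forms, a carbon-oxygen bond forms, a carbon-oxygen bond breaks and a carbon-nitrogen double bond becomes a single bond; its fellow members are steps that start from one molecule, from a public data set, recomputed here. The sorting looks at the changing bonds and at which of them share an atom, at nothing beyond in the molecule; the members hold up to 9 non-hydrogen atoms. What do you see on the left? An open chain, `C/[N:9]=[C:6](\O)N[O:8][CH:3]=O`. At one end a methyl group stands on N9, and N9 is doubly bonded to C6. C6 carries a hydroxyl group and a nitrogen with one hydrogen. That nitrogen is singly bonded to O8, and O8 is bonded to C3, the carbon of a formyl group, with its hydrogen and its doubly bonded oxygen. What has to change? C3-N9 forms, C6-O8 forms, C3-O8 breaks, and C6-N9 drops to a single bond. Where do you find the reacting atoms at the saddle point? C3, O8, C6 and N9 form a ring of four atoms there. And what is new in the product, `C[N:9]([CH:3]=O)[C@:6]1(O)N[O:8]1`? A ring of three atoms, C6, O8 and the nitrogen between them, and a formyl group on N9. C6 now bears the hydroxyl group, N9 and the two ring atoms, and N9 bears the methyl group, C3 and C6. Electronic energies in the gas phase, barriers from the minimum at the reactant end of the path; both levels on geometries from B3LYP-D3(BJ)/def2-SVP. +0.5 kcal/mol: by so much this step's barrier moves from B3LYP-D3(BJ)/def2-SVP, 44.6 kcal/mol, to ωB97M-V/def2-TZVP, 45.1 kcal/mol. The class's own record, 74 steps computed alike: a median move of +0.9 kcal/mol, eight of ten from -3.3 kcal/mol to +3.1 kcal/mol: this step lies inside that span. A median move of +0.9 kcal/mol is less than the scatter around it: the allowance counts for more than the median; take the barrier at B3LYP-D3(BJ)/def2-SVP of a next step computed alike and add the median of its class; the barrier at ωB97M-V/def2-TZVP should lie within 4.2 kcal/mol of that: the sum lay that near in eight of ten or more of the steps counted. With nothing added this step's barriers at B3LYP-D3(BJ)/def2-SVP and at ωB97M-V/def2-TZVP lie 0.5 kcal/mol apart; with the median added the sum reads 45.5 kcal/mol and misses by 0.4 kcal/mol: within the allowance. This step is one of the 74 steps counted.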